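The structures of `C/[N:5]=[CH:1]/[CH:8]=[C:4](/c1ccccc1F)[CH3:3]>>C[NH:5]/[CH:1]=[CH:8]\[C:4](c1ccccc1F)=[CH2:3]` show which groups flank the reacting atoms. On the left, C4 carries a methyl group, C3, and an ortho-fluorophenyl ring, and a double bond joins C4 to C8. C8 is bonded to the imine carbon C1, whose double bond runs to N5, and N5 bears a methyl group of its own. H3 starts on C3 and ends on N5: the H3-C3 bond breaks and the H3-N5 bond forms. In the drawn product, C3-C4 rises to a double bond and C8-C1 rises to a double bond, while C4-C8 drops to a single bond and C1-N5 drops to a single bond. As drawn, from left to right, this step is a [1,5] sigmatropic shift of hydrogen from a methyl group, cis to the imine carbon and facing the lone pair of nitrogen, to the nitrogen of a 1-azadiene, giving a dienamine.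

The forecaster expected a tight cyclic passage of H3 from carbon to nitrogen, orbitally allowed but geometrically demanding. The forecaster reasoned that the barrier would come from the strong H3-C3 bond, only partly repaid at the saddle point by the forming N-H bond. It reasoned that the imine double bond would be worth more than the new carbon-carbon double bond plus the N-H bond, a mistaken tally that holds only if the broken H3-C3 bond is counted with the imine, and that the extended conjugation of the product would offset part of that loss. It expected the product to lie above the reactant.

Unless something else is named, an energy here is an electronic energy at ωB97M-V/def2-TZVP on geometries from B3LYP-D3(BJ)/def2-SVP in the gas phase and a barrier is counted from the reactant at its lowest located minimum. The calculation gives a barrier of 30.7 kcal/mol at ωB97M-V/def2-TZVP//B3LYP-D3(BJ)/def2-SVP in the gas phase, in electronic energy, above the reactant at its lowest located minimum. The blind forecast of 36.0 kcal/mol for the barrier in electronic energy above the reactant at its lowest located minimum at ωB97M-V/def2-TZVP//B3LYP-D3(BJ)/def2-SVP in the gas phase came out 5.3 kcal/mol too high.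

A second starting point lies on the path itself. The same saddle point then has a barrier of 28.0 kcal/mol at ωB97M-V/def2-TZVP//B3LYP-D3(BJ)/def2-SVP in the gas phase, in electronic energy, above the minimum at the reactant end of the path.

The level of theory is the next thing to vary. The barrier in electronic energy above the reactant at its lowest located minimum in the gas phase, always with the saddle point and the minima on both sides as optimised at B3LYP-D3(BJ)/def2-SVP, comes to 25.8 kcal/mol at B3LYP-D3(BJ)/def2-SVP, 31.6 kcal/mol at M06-2X/6-31G(d), 30.3 kcal/mol at M06-2X/def2-TZVP, 29.9 kcal/mol at ωB97X-D/6-311+G(d,p) and 30.7 kcal/mol at ωB97M-V/def2-TZVP. Set against the level of the geometries, from B3LYP-D3(BJ)/def2-SVP to M06-2X/6-31G(d)//B3LYP-D3(BJ)/def2-SVP the barrier, counted from the reactant at its lowest located minimum, rises by 5.8 kcal/mol; both barriers are in electronic energy in the gas phase. With the triple-zeta basis, from B3LYP-D3(BJ)/def2-SVP to M06-2X/def2-TZVP//B3LYP-D3(BJ)/def2-SVP the barrier, counted from the reactant at its lowest located minimum, rises by 4.5 kcal/mol; both barriers are in electronic energy in the gas phase. For the last comparison, from B3LYP-D3(BJ)/def2-SVP to ωB97X-D/6-311+G(d,p)//B3LYP-D3(BJ)/def2-SVP the barrier, counted from the reactant at its lowest located minimum, rises by 4.1 kcal/mol; both barriers are in electronic energy in the gas phase.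

Where the step leads is the final question. The path closes with a reaction energy of 3.0 kcal/mol at B3LYP-D3(BJ)/def2-SVP in the gas phase, in electronic energy, between the minima at the two ends of the path. A second figure is a reaction energy of 2.3 kcal/mol at ωB97M-V/def2-TZVP//B3LYP-D3(BJ)/def2-SVP in the gas phase, in electronic energy, between the minima at the two ends of the path. A third is a reaction energy of 4.7 kcal/mol at ωB97M-V/def2-TZVP//B3LYP-D3(BJ)/def2-SVP in the gas phase, in electronic energy, between the reactant and the product, each at its lowest located minimum. The blind forecast of 3.0 kcal/mol for the reaction energy in electronic energy between the reactant and the product, each at its lowest located minimum at ωB97M-V/def2-TZVP//B3LYP-D3(BJ)/def2-SVP in the gas phase came out 1.7 kcal/mol too low, which counts as a hit.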